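Given `O/[N:5]=[CH:7]/O.C[NH:2][CH2:6]C>>C[NH:2][CH:7](O)[N:5](O)[CH2:6]C`, the forecaster thought of a rearrangement through four centres in one motion.

Who is who? Partner A is `O/[CH:7]=[N:5]/O`, which bears N5 and C7, and partner B is `C[CH2:6][NH:2]C`, which bears N2 and C6. On partner B, N2 carries a methyl group, a hydrogen and C6, the methylene end of an ethyl group. On partner A, C7 and N5 share a double bond, and each of the two carries a hydroxyl group. As drawn, N2-C7 forms, C6-N5 forms and C6-N2 breaks, and C7-N5 drops to a single bond. The reacting atoms N2, C6, N5 and C7 form a ring of four atoms at the transition state.

What should such a step cost? The forecaster reasoned that an alkyl transfer between two nitrogens in a tight ring would be costly. The migrating carbon should be bonded to the departing and the arriving nitrogen at once, with poor overlap. The tight array should also deny it the open backside approach that an alkyl substitution would prefer. The lone pair of N2 should help the attack on C7. The forecaster judged that the hydroxyl on N5 would make N5 a weak acceptor of an alkyl group. It expected no strong stabilization in the product. The forecaster concluded that the barrier would stand well above that of a simple nucleophilic addition.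

What should the transition state look like? The forecaster reasoned that the breaking and forming bonds joined atoms of comparable electronegativity. It expected a roughly thermoneutral step. The forecaster expected C6-N2 to be stretched and N2-C7 to be partly formed. The forecaster concluded that the transition state would be central.

How high is the climb in the calculation? Unless something else is named, an energy here is an electronic energy at ωB97M-V/def2-TZVP on geometries from B3LYP-D3(BJ)/def2-SVP in the gas phase, and a barrier is counted from the complex of the two partners. Keeping the structures of the saddle point and of the minima on both sides as B3LYP-D3(BJ)/def2-SVP gave them, the barrier in electronic energy above the complex of the two partners in the gas phase is 71.7 kcal/mol at B3LYP-D3(BJ)/def2-SVP, 75.4 kcal/mol at M06-2X/def2-TZVP and 74.5 kcal/mol at ωB97M-V/def2-TZVP. The blind forecast of 58.0 kcal/mol for the barrier in electronic energy above the complex of the two partners at ωB97M-V/def2-TZVP//B3LYP-D3(BJ)/def2-SVP in the gas phase came out 16.5 kcal/mol too low.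

What do the partners pay at the top? The electronic distortion energy of partner B at B3LYP-D3(BJ)/def2-SVP in the gas phase, 65.8 kcal/mol, is larger than that of partner A, 37.9 kcal/mol. The calculation sets beside these an electronic interaction energy of -40.6 kcal/mol between the two distorted partners at the transition state at B3LYP-D3(BJ)/def2-SVP in the gas phase.

Which pair of frontier orbitals lies closer? The gap from the HOMO of partner B to the LUMO of partner A at B3LYP-D3(BJ)/def2-SVP, 6.5 eV, is smaller than the gap from the HOMO of partner A to the LUMO of partner B at B3LYP-D3(BJ)/def2-SVP, 7.9 eV.

And the two ends of the path? The step comes out with a reaction energy in electronic energy between the minima at the two ends of the path at ωB97M-V/def2-TZVP//B3LYP-D3(BJ)/def2-SVP in the gas phase that comes to -5.2 kcal/mol. At this level and between these minima, the step is more downhill than the roughly thermoneutral one that the forecaster expected.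

Where do the atoms stand at the transition state? Start with the bond that breaks. The path starts from a C6-N2 distance of 1.46 Å at the reactant end of the path and goes on to a C6-N2 distance of 2.11 Å at the transition state. The forecast of 2.05 Å for C6-N2 came out 0.06 Å too short, which counts as a hit.

Then the optimised structure has an N2-C7 distance of 1.48 Å. The forecast of 1.95 Å for N2-C7 came out 0.47 Å too long.

The arriving end shows a C6-N5 distance of 2.34 Å, on the way to a C6-N5 distance of 1.47 Å at the product end of the path.

How far has each bond come, and what of the charges on the two nitrogens? The charges are IAO charges and the bond orders are of Wiberg's kind, in the IAO basis, at B3LYP-D3(BJ)/def2-SVP. The path takes N2 with a charge of -0.40 e at the reactant end of the path to N2 with a charge of -0.27 e at the transition state. It takes N5 with a charge of -0.21 e at the reactant end of the path to N5 with a charge of -0.37 e at the transition state. The bonds in the ring show an N2-C7 bond order of 0.90, a C6-N2 bond order of 0.42 and a C6-N5 bond order of 0.39. Beside them stands a C7-N5 bond order of 1.10. N2-C7 has covered 89% of the way to its product bond order, while C6-N2 has covered 59% of the way to its product bond order. C6-N5 has covered 39% of the way to its product bond order. The three forming and breaking bonds have made 62% of their change in bond order on average, with a synchronicity of 0.79 at the transition state. The blind forecast that the transition state would be central does not hold: this is a late transition state.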